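Notes on this ring fragmentation, for later use.

The reactant `CCC[CH2:6][c:9]1[n:2][o:4][c:3](=O)[o:5]1` is a five-membered ring with a butyl chain on it. C9 carries that chain through C6, and C9 sits in the ring between N2 and O5. N2 is bonded to O4, and O4 and O5 both sit on C3, which also carries the exocyclic carbonyl oxygen. The drawn products are `CCC[CH2:6][N:2]=[C:9]=[O:5]` and `O=[C:3]=[O:4]`. C6-N2 forms. C6-C9, N2-O4 and C3-O5 break. C9-O5 rises to a double bond, and so does O4-C3. The chain ends up on N2, and C3 leaves with O4 and its carbonyl oxygen.

From these structures the forecaster pictured a shift of the alkyl group from C9 to N2 with loss of carbon dioxide. The forecaster reasoned that a weak nitrogen-oxygen single bond and a ring carbonyl would give way to two linear molecules with strong double bonds, and it expected a strongly downhill step. It reasoned that the barrier would be set by breaking N2-O4 and starting on C6-C9 in one transition state. It argued that the weak nitrogen-oxygen bond and the migrating primary alkyl group should ease that cost.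

Now for the energies. The level is ωB97M-V/def2-TZVP//B3LYP-D3(BJ)/def2-SVP in the gas phase and the energies are given in electronic energy, unless something else is named; a barrier is counted from the reactant at its lowest located minimum. For the climb to the saddle point, the calculation gives a barrier in electronic energy above the reactant at its lowest located minimum at ωB97M-V/def2-TZVP//B3LYP-D3(BJ)/def2-SVP in the gas phase that comes to 41.9 kcal/mol. The blind forecast of 33.0 kcal/mol for the barrier in electronic energy above the reactant at its lowest located minimum at ωB97M-V/def2-TZVP//B3LYP-D3(BJ)/def2-SVP in the gas phase lies 8.9 kcal/mol under the calculated value. Across the whole step, the calculation finds a reaction energy in electronic energy between the separate, relaxed molecules of the two sides at ωB97M-V/def2-TZVP//B3LYP-D3(BJ)/def2-SVP in the gas phase that comes to -35.4 kcal/mol. The blind forecast of -55.0 kcal/mol for the reaction energy in electronic energy between the separate, relaxed molecules of the two sides at ωB97M-V/def2-TZVP//B3LYP-D3(BJ)/def2-SVP in the gas phase lies 19.6 kcal/mol under the calculated value.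

That barrier is bare electronic energy, and other kinds of energy can be quoted for one and the same saddle point. Zero-point energy is the vibrational energy that a molecule retains in its lowest vibrational state. With that term included, the calculation has a barrier in electronic energy with zero-point energy above the reactant at its lowest located minimum at ωB97M-V/def2-TZVP//B3LYP-D3(BJ)/def2-SVP in the gas phase that comes to 38.7 kcal/mol. The next kind is enthalpy, with a barrier in enthalpy above the reactant at its lowest located minimum at ωB97M-V/def2-TZVP//B3LYP-D3(BJ)/def2-SVP in the gas phase that comes to 39.4 kcal/mol. Free energy brings a barrier in free energy (harmonic, 1 atm) above the reactant at its lowest located minimum at ωB97M-V/def2-TZVP//B3LYP-D3(BJ)/def2-SVP in the gas phase that comes to 37.9 kcal/mol. Changing the standard state gives a barrier in free energy (harmonic, 1 M) above the reactant at its lowest located minimum at ωB97M-V/def2-TZVP//B3LYP-D3(BJ)/def2-SVP in the gas phase that comes to 37.9 kcal/mol. The low modes get their own treatment in a barrier in free energy (low modes after Grimme, 1 atm) above the reactant at its lowest located minimum at ωB97M-V/def2-TZVP//B3LYP-D3(BJ)/def2-SVP in the gas phase that comes to 38.0 kcal/mol, and with the standard state changed as well there is a barrier in free energy (low modes after Grimme, 1 M) above the reactant at its lowest located minimum at ωB97M-V/def2-TZVP//B3LYP-D3(BJ)/def2-SVP in the gas phase that comes to 38.0 kcal/mol.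

Now the functionals and basis sets, on unchanged geometries. Keeping the structures of the saddle point and of the minima on both sides as B3LYP-D3(BJ)/def2-SVP gave them, the barrier in electronic energy above the reactant at its lowest located minimum in the gas phase is 38.3 kcal/mol at B3LYP-D3(BJ)/def2-SVP, 38.1 kcal/mol at B3LYP-D3(BJ)/6-31G(d), 45.9 kcal/mol at PBE0-D3(BJ)/def2-SVP, 45.6 kcal/mol at ωB97X-D/def2-SVP and 41.9 kcal/mol at ωB97M-V/def2-TZVP. Each level can then be set beside the one that supplied the geometries. Going from B3LYP-D3(BJ)/def2-SVP to B3LYP-D3(BJ)/6-31G(d)//B3LYP-D3(BJ)/def2-SVP, in electronic energy in the gas phase, moves the barrier, counted from the reactant at its lowest located minimum, by 0.2 kcal/mol, which counts as about the same. Going from B3LYP-D3(BJ)/def2-SVP to PBE0-D3(BJ)/def2-SVP//B3LYP-D3(BJ)/def2-SVP, in electronic energy in the gas phase, raises the barrier, counted from the reactant at its lowest located minimum, by 7.6 kcal/mol. One more pair of levels: going from B3LYP-D3(BJ)/def2-SVP to ωB97X-D/def2-SVP//B3LYP-D3(BJ)/def2-SVP, in electronic energy in the gas phase, raises the barrier, counted from the reactant at its lowest located minimum, by 7.3 kcal/mol.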